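The bonds to make in `COC(=O)[CH:2]=[N+:5]=[N-:6].FC(F)(F)[C:7]#[CH:8]>>COC(=O)[C@H:2]1[N:5]=[N:6][C:7](C(F)(F)F)=[CH:8]1` are C2-C8 and N6-C7, and all the atoms of both molecules end up in the one product. As drawn, from left to right, this step is a 1,3-dipolar cycloaddition of a diazo compound to an alkyne. Nothing is drawn as breaking outright. C2-N5 drops to a single bond and C8-C7 drops to a double bond, while N5-N6 is drawn as a double bond on both sides of the arrow.

The diazo compound is `COC(=O)[CH:2]=[N+:5]=[N-:6]`, methyl diazoacetate. Its carbon C2 carries one hydrogen and the methyl ester group, joined through the carbonyl carbon, and is double-bonded to N5. N5 is the middle atom of the chain C2, N5, N6 and bears the formal plus charge; N6 is the end atom and bears the formal minus charge. The alkyne is `[CH:8]#[C:7]C(F)(F)F`, trifluoropropyne. Its triple bond joins C7 and C8: C7 carries the trifluoromethyl group, and C8 is the terminal carbon with its one hydrogen.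

The pairing as drawn links the two ends of the diazo chain to the two alkyne carbons: C2 bonds to the terminal carbon C8, and N6 bonds to C7, the carbon with the trifluoromethyl group. What is new in `COC(=O)[C@@H:2]1[CH:8]=[C:7](C(F)(F)F)[N:6]=[N:5]1` is a five-membered ring of C2, N5, N6, C7 and C8, with the formal charges gone. C2 now bears its hydrogen, the ester group and two ring bonds, and it is a stereocentre as drawn. C7 bears the trifluoromethyl group and is double-bonded to C8, and C8 keeps its hydrogen and stands between C2 and C7 in the ring.

Gas phase, electronic energies, barriers from the separated molecules; the geometries come from B3LYP-D3(BJ)/def2-SVP. The barrier of this step: 11.7 kcal/mol at B3LYP-D3(BJ)/def2-SVP; 14.2 kcal/mol at B3LYP-D3(BJ)/def2-TZVP; the move, +2.5 kcal/mol. In its class, 226 steps computed alike, the same change comes to +2.8 kcal/mol in the median and to between +1.8 kcal/mol and +4.6 kcal/mol in eight of ten: this step lies inside that span. What to allow for on a next step of this class computed alike: 1.8 kcal/mol around the barrier at B3LYP-D3(BJ)/def2-SVP with the class's median added, as in eight of ten or more of these steps. Held against this step: the sum, 14.5 kcal/mol, lies 0.3 kcal/mol from the barrier at B3LYP-D3(BJ)/def2-TZVP, 14.2 kcal/mol: inside the allowance.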